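The groups at the reacting atoms can be read straight from the drawing: `Fc1ccc([C:1]#[N+:3][CH2-:4])cc1.COC(=O)OC[C:8]#[CH:5]>>COC(=O)OC[C:8]1=[CH:5][CH2:4][N:3]=[C:1]1c1ccc(F)cc1`. The step drawn here, read from left to right, is a 1,3-dipolar cycloaddition of a nitrile ylide to an alkyne. The nitrile ylide is `Fc1ccc([C:1]#[N+:3][CH2-:4])cc1`. C1 carries a phenyl ring with fluorine para to it and is drawn with a triple bond to N3, which bears the formal plus charge. N3 is bonded in turn to C4, a methylene carbon with two hydrogens and the formal minus charge. C1 and C4 are the two ends of the dipole, with N3 between them. The alkyne is `COC(=O)OC[C:8]#[CH:5]`. C5 is its terminal carbon and bears one hydrogen. C8 carries a methylene group, whose oxygen bears a methoxycarbonyl group. Two bonds form: C1-C8 joins the aryl-bearing end of the ylide to the substituted alkyne carbon, and C4-C5 joins the methylene end to the terminal carbon. C8-C5, triple in the alkyne, is drawn double in the product, `COC(=O)OC[C:8]1=[CH:5][CH2:4][N:3]=[C:1]1c1ccc(F)cc1`. This product has a new five-membered ring made of C1, C8, C5, C4 and N3, carries no formal charges, and has a double bond between C1 and N3. In that ring C1 bears the fluorophenyl group, C8 the methylene with the carbonate on its oxygen, C5 one hydrogen, C4 two hydrogens, and N3 no substituent. Counted from the separated molecules: electronic energies, gas phase, geometries from B3LYP-D3(BJ)/def2-SVP throughout. This step's barrier reads 2.5 kcal/mol at B3LYP-D3(BJ)/def2-SVP and 5.4 kcal/mol at ωB97M-V/def2-TZVP, a move by +2.9 kcal/mol. Its class, 143 steps computed alike, has a median of +2.8 kcal/mol for that change, with eight of ten from +2.2 kcal/mol to +3.5 kcal/mol: this step lies inside that span. For a next step of this class computed alike, add the class's median to its barrier at B3LYP-D3(BJ)/def2-SVP and allow 0.7 kcal/mol either way for the barrier at ωB97M-V/def2-TZVP: the sum lay that near in eight of ten or more of the steps counted. If nothing is added, this step's barrier at B3LYP-D3(BJ)/def2-SVP is 2.9 kcal/mol off the one at ωB97M-V/def2-TZVP; with the median added the sum reads 5.3 kcal/mol and misses by 0.1 kcal/mol: within the allowance. This step is not among the 143 steps counted.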